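Student: What does it take for the ring in this reaction to give up its sulfur: `CC(=O)[C:6]1=[C:1](C)[CH2:2][S:8](=O)(=O)[CH2:9]1>>CC(=O)[C:6]([C:1](C)=[CH2:2])=[CH2:9].O=[S:8]=O`?

Tutor: Let us take it slowly, beginning with the bonds that have to break, C2-S8 and C9-S8. These are the two links that hold S8 in the ring, and S8 leaves with its two oxygens as a separate small molecule. As drawn, no bond forms between atoms that were unbonded. The rest of the change lies among the carbons that remain.

The starting molecule is a ring of five atoms. C1 carries a methyl group, C6 carries an acetyl group, and these two carbons share the double bond of the ring. C2 and C9 are the two methylene carbons, each joined to S8. Count along the ring as you go: C2, C1, C6 and C9 form an unbroken chain of four carbons, with S8 joining its two ends. In the drawing, C1-C6 drops to a single bond. C2-C1 rises to a double bond, and C6-C9 rises to a double bond. What remains of the ring is the open chain `[CH2:2]=[C:1](C)[C:6](=[CH2:9])C(C)=O`, with the methyl group still on C1 and the acetyl group still on C6.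

As drawn, from left to right, this step is a cheletropic loss of sulfur dioxide from a 3-sulfolene to a diene.

To follow this with numbers we need two conventions. Unless something else is named, an energy here is an electronic energy at B3LYP-D3(BJ)/def2-SVP in the gas phase, and a barrier is counted from the minimum at the reactant end of the path. Bond orders are Wiberg bond orders in the IAO basis and charges are IAO charges.

Take S8 and its two neighbours, C2 and C9: at 1% of the stretch of the path in which the bonds change the electronic energy at B3LYP-D3(BJ)/def2-SVP in the gas phase is 6.0 kcal/mol above the minimum at the reactant end of the path, with C2-S8 at 1.88 Å (bond order 0.70), C9-S8 at 1.85 Å (0.72).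

Where does the transition state lie? The transition state lies at 49% of the stretch of the path in which the bonds change. Judged by how far the bond changes have come at the transition state, 56% on average (under 40% early, over 60% late), the transition state is central; the per cent of the stretch says where it lies on the way, which is another measure. The path has a single stage.

How high is the barrier that S8 and its oxygens have to clear? The climb comes out as a barrier of 21.0 kcal/mol in electronic energy above the minimum at the reactant end of the path at B3LYP-D3(BJ)/def2-SVP in the gas phase. Beside it stands a barrier of 35.0 kcal/mol in electronic energy above the minimum at the reactant end of the path at ωB97M-V/def2-TZVP//B3LYP-D3(BJ)/def2-SVP in the gas phase.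

Then look again at S8 and its two carbons, C2 and C9: at 75% of the stretch of the path in which the bonds change the electronic energy at B3LYP-D3(BJ)/def2-SVP in the gas phase is 15.7 kcal/mol above the minimum at the reactant end of the path, with C2-S8 at 2.71 Å (bond order 0.10), C9-S8 at 2.54 Å (0.15). At 75% of that stretch the path is not yet at its end: the energy there lies 12.4 kcal/mol above the minimum at the product end of the path. The calculation gives a reaction energy of 3.3 kcal/mol in electronic energy between the minima at the two ends of the path at B3LYP-D3(BJ)/def2-SVP in the gas phase. Oxidised sulfur needs a larger basis than def2-SVP. For steps of this kind the more reliable ωB97M-V/def2-TZVP puts the reaction energy about 13 kcal/mol higher than B3LYP-D3(BJ)/def2-SVP does, which would make it about +16 kcal/mol for this step.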